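Two new bonds have to be made in `C[C:8](C)=[S+:6][O-:1].COC(=O)[C:9](OC(C)=O)=[CH2:3]>>COC(=O)[C@@:9]1(OC(C)=O)[O:1][S:6][C:8](C)(C)[CH2:3]1`: C8-C3 and O1-C9. Nothing is drawn as breaking outright. C8-S6 drops to a single bond, and C3-C9 drops to a single bond. S6 and O1 stay bonded to one another, and the formal charges drawn on those two atoms are gone on the product side.

Which atoms of the two molecules meet? On the left, C8 carries two methyl groups and is double-bonded to S6, which carries O1. On the right, C3 is a methylene end, and C9 carries the methyl ester group and the acetoxy group. C8 meets the methylene end C3, and O1 meets C9. The product is a five-membered ring running O1, S6, C8, C3, C9, with both groups on C9 and the two methyl groups on C8.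

As drawn, from left to right, this step is a 1,3-dipolar cycloaddition of a sulfine (a thiocarbonyl oxide) to an alkene.

What shape does the saddle point have, and where was it found? At the saddle point the reacting atoms form a ring of five atoms, and its shape is exo, with the methyl ester's carbonyl group s-cis to the reacting C3-C9 double bond. That saddle point and the minima on both sides were optimised at B3LYP-D3(BJ)/def2-SVP in gas phase. Every other level named below is a single point on those geometries.

What does going from the geometry's own level to each of the others do to the barrier? Barriers are counted from the separated molecules; unless something else is named they are given in electronic energy, in the gas phase, at B3LYP-D3(BJ)/def2-SVP. The three other levels are taken one basis set after another. The first of them shares its basis set with the geometry's level. In electronic energy in the gas phase, the change from B3LYP-D3(BJ)/def2-SVP to ωB97X-D/def2-SVP//B3LYP-D3(BJ)/def2-SVP raises the barrier, counted from the separated molecules, by 5.7 kcal/mol. Next comes a second basis set. In electronic energy in the gas phase, the change from B3LYP-D3(BJ)/def2-SVP to ωB97X-D/def2-TZVP//B3LYP-D3(BJ)/def2-SVP raises the barrier, counted from the separated molecules, by 15.3 kcal/mol. A third basis set closes the round. In electronic energy in the gas phase, the change from B3LYP-D3(BJ)/def2-SVP to ωB97X-D/6-311+G(d,p)//B3LYP-D3(BJ)/def2-SVP raises the barrier, counted from the separated molecules, by 9.5 kcal/mol.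

With the shifts told, how high is the barrier at each level? The optimised structures themselves give the step a 7.7 kcal/mol barrier in electronic energy above the separated molecules at B3LYP-D3(BJ)/def2-SVP in the gas phase. The first single point yields a 13.3 kcal/mol barrier in electronic energy above the separated molecules at ωB97X-D/def2-SVP//B3LYP-D3(BJ)/def2-SVP in the gas phase. The second yields a 23.0 kcal/mol barrier in electronic energy above the separated molecules at ωB97X-D/def2-TZVP//B3LYP-D3(BJ)/def2-SVP in the gas phase. The third yields a 17.2 kcal/mol barrier in electronic energy above the separated molecules at ωB97X-D/6-311+G(d,p)//B3LYP-D3(BJ)/def2-SVP in the gas phase.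

And how far apart in energy lie the two sides of the step, the two starting molecules and the ring? For this step the calculation finds a reaction energy in electronic energy between the separate, relaxed molecules of the two sides at B3LYP-D3(BJ)/def2-SVP in the gas phase that comes to -41.1 kcal/mol. The first single point yields a reaction energy in electronic energy between the separate, relaxed molecules of the two sides at ωB97X-D/def2-SVP//B3LYP-D3(BJ)/def2-SVP in the gas phase that comes to -46.9 kcal/mol. Next stands a reaction energy in electronic energy between the separate, relaxed molecules of the two sides at ωB97X-D/def2-TZVP//B3LYP-D3(BJ)/def2-SVP in the gas phase that comes to -28.9 kcal/mol. The round ends with a reaction energy in electronic energy between the separate, relaxed molecules of the two sides at ωB97X-D/6-311+G(d,p)//B3LYP-D3(BJ)/def2-SVP in the gas phase that comes to -39.5 kcal/mol.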